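The question: how high is the barrier of the step below at four levels of theory, and how far apart do those numbers lie?

On the left of `COC(=O)O[C:3]1=[C:1](OC)[CH2:9][N:5]=[N:4][CH2:6]1>>COC(=O)O[C:3]([C:1](OC)=[CH2:9])=[CH2:6].[N:5]#[N:4]`, the six-membered ring carries a methyl carbonate group, bound through oxygen, on C3 and a methoxy group on C1. C3 and C1 are joined by the carbon-carbon double bond of the ring. The neighbours of that pair are two methylene carbons: C9 next to C1 and C6 next to C3. C9 is bonded to N5, C6 is bonded to N4, and N4 and N5 share a double bond.

The step drawn here, read from left to right, is a retro-Diels-Alder loss of dinitrogen from a 3,6-dihydropyridazine to a diene.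

Two bonds break, C9-N5 and C6-N4. N4-N5 ends as the triple bond of dinitrogen, C9-C1 and C3-C6 each rise to a double bond, and C1-C3 drops to a single bond.

The saddle point and the minima on both sides were optimised at B3LYP-D3(BJ)/def2-SVP in the gas phase. Three further levels are single points on those geometries: B3LYP/def2-SVP, M06-2X/6-31G(d) and M06-2X/6-311+G(d,p). Two questions stand open. What barrier does each level give for this step? And how far does each number lie from that of the geometry's own level?

What follows is electronic energy at B3LYP-D3(BJ)/def2-SVP in the gas phase wherever nothing else is named, with each barrier counted from the reactant at its lowest located minimum. The ring reaches the saddle point over a barrier of 11.5 kcal/mol in electronic energy above the reactant at its lowest located minimum at B3LYP-D3(BJ)/def2-SVP in the gas phase. The first single point yields a barrier of 12.1 kcal/mol in electronic energy above the reactant at its lowest located minimum at B3LYP/def2-SVP//B3LYP-D3(BJ)/def2-SVP in the gas phase. The next single point comes to a barrier of 14.0 kcal/mol in electronic energy above the reactant at its lowest located minimum at M06-2X/6-31G(d)//B3LYP-D3(BJ)/def2-SVP in the gas phase. The remaining single point stands at a barrier of 13.3 kcal/mol in electronic energy above the reactant at its lowest located minimum at M06-2X/6-311+G(d,p)//B3LYP-D3(BJ)/def2-SVP in the gas phase.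

Now the whole step, from the ring to the diene and dinitrogen. The optimised minima on the two sides are separated by a reaction energy of -35.0 kcal/mol in electronic energy between the separate, relaxed molecules of the two sides at B3LYP-D3(BJ)/def2-SVP in the gas phase. The first single point has a reaction energy of -39.3 kcal/mol in electronic energy between the separate, relaxed molecules of the two sides at B3LYP/def2-SVP//B3LYP-D3(BJ)/def2-SVP in the gas phase. The next two single points have a reaction energy of -35.0 kcal/mol in electronic energy between the separate, relaxed molecules of the two sides at M06-2X/6-31G(d)//B3LYP-D3(BJ)/def2-SVP in the gas phase and a reaction energy of -39.9 kcal/mol in electronic energy between the separate, relaxed molecules of the two sides at M06-2X/6-311+G(d,p)//B3LYP-D3(BJ)/def2-SVP in the gas phase.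

What remains is the distance of each level from the geometry's own level, in the same order. The first single point differs from the geometry's own level by the dispersion term. At B3LYP-D3(BJ)/def2-SVP, in electronic energy, the D3(BJ) dispersion term moves the barrier, counted from the reactant at its lowest located minimum, by 0.6 kcal/mol, which counts as about the same. For the next single point, going from B3LYP-D3(BJ)/def2-SVP to M06-2X/6-31G(d)//B3LYP-D3(BJ)/def2-SVP, in electronic energy in the gas phase, raises the barrier, counted from the reactant at its lowest located minimum, by 2.4 kcal/mol. For the remaining single point, going from B3LYP-D3(BJ)/def2-SVP to M06-2X/6-311+G(d,p)//B3LYP-D3(BJ)/def2-SVP, in electronic energy in the gas phase, raises the barrier, counted from the reactant at its lowest located minimum, by 1.7 kcal/mol.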